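Let us start with what the drawings show. We have `C[N:1]([C:9](=O)O)[C:3](=O)[NH2:7]` and `C[N:1]([CH:9]=O)[C:3](=O)[NH2:7]`, and the whole step for the hydroxy case is `C[N:1]([C:9](=O)O)[C:3](=O)[NH2:7]>>C[N:1]=[C:3]=O.O=[C:9](O)[NH2:7]`. N1 bears a methyl group and two carbonyl carbons, C9 and C3. C3 bears the amino nitrogen N7. The one thing we vary is the group on C9: a hydroxy group in one molecule, a hydrogen in the other. That position is a reacting atom itself. N1-C9 breaks, a new bond closes from N7 to C9, and C3-N7 breaks. The four atoms N1, C9, N7 and C3 make up the ring of the transition state.

What would one say from the structures alone? The forecaster reasoned that the approach of the amino nitrogen to the migrating carbonyl carbon should decide the barrier. It reasoned that a formyl carbon would accept the nitrogen easily. It thought that the lone pair of the hydroxy oxygen would feed into the carbonyl and would leave that carbon a poorer target. The forecaster expected the hydroxy hydrogen to pin itself to the other carbonyl oxygen in the reactant, a stabilisation that should partly go on the way up. All of this should make the formyl migration the easier one.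

Now we need energies, and for these the level is ωB97M-V/def2-TZVP//B3LYP-D3(BJ)/def2-SVP in the gas phase and the energies are given in electronic energy, unless something else is named; a barrier is counted from the minimum at the reactant end of the path. The calculation gives the effect of the swap directly: the barrier in electronic energy above the minimum at the reactant end of the path at ωB97M-V/def2-TZVP//B3LYP-D3(BJ)/def2-SVP in the gas phase of the hydroxy member lies 2.3 kcal/mol above that of the hydrogen member. On the ranking of the two: the blind forecast that the hydrogen member would have the lower barrier holds: the barrier in electronic energy above the minimum at the reactant end of the path at ωB97M-V/def2-TZVP//B3LYP-D3(BJ)/def2-SVP in the gas phase for the hydroxy member, 57.8 kcal/mol, is higher than that for the hydrogen member, 55.5 kcal/mol. On the size of the gap: the blind forecast of 4.0 kcal/mol for the gap by which the hydrogen member would lie below the other, both barriers taken in electronic energy above the minimum at the reactant end of the path at ωB97M-V/def2-TZVP//B3LYP-D3(BJ)/def2-SVP in the gas phase, came out 1.7 kcal/mol too large, which counts as a hit.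

Next we look at the two saddle points, bond by bond, beginning at C9. For the breaking bond to N1, the calculation gives that N1-C9 at the transition state of the hydrogen member, 1.99 Å, is longer than that bond at the transition state of the hydroxy member, 1.93 Å. For the bond that closes onto C9, N7-C9 at the transition state of the hydrogen member, 1.56 Å, and C9-N7 at the transition state of the hydroxy member, 1.54 Å, are about the same. For the bond that C3 gives up, C3-N7 at the transition state of the hydrogen member, 1.61 Å, and that bond at the transition state of the hydroxy member, 1.63 Å, are about the same.

How far has each bond come? Here bond orders are Wiberg bond orders in the IAO basis, at B3LYP-D3(BJ)/def2-SVP. By that count the share of its change in bond order that N1-C9 has made at the transition state of the hydrogen member, 70%, and that at the transition state of the hydroxy member, 68%, are about the same. Likewise the share of its change in bond order that N7-C9 has made at the transition state of the hydrogen member, 62%, and the share of its change in bond order that C9-N7 has made at the transition state of the hydroxy member, 63%, are about the same, and the share of its change in bond order that C3-N7 has made at the transition state of the hydrogen member, 45%, and that at the transition state of the hydroxy member, 46%, are about the same. Within each member, N1-C9 is further along than C3-N7 at the transition state of the hydrogen member, and at the transition state of the hydroxy member, N1-C9 and C9-N7 are about equally far along. As for the place on the path, the transition state is central in both members.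

What remains is where the step ends, and there the calculation gives that the reaction energy in electronic energy between the minima at the two ends of the path at ωB97M-V/def2-TZVP//B3LYP-D3(BJ)/def2-SVP in the gas phase for the hydroxy member, 15.2 kcal/mol, is lower than that for the hydrogen member, 20.3 kcal/mol.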